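On the nitrone `C/[N+:4]([O-:2])=[CH:6]/c1ccccc1Cl`, N4 carries a methyl group and C6 carries a phenyl ring with an ortho chlorine. The alkyne partner is `FC(F)(F)OC[C:7]#[CH:9]` in the trifluoromethoxy member and `FC(F)(F)C[C:7]#[CH:9]` in the trifluoromethyl member. C9 is the terminal alkyne carbon and bears a hydrogen. C7 bears a methylene carbon, and that methylene carries the trifluoromethoxy group in one member and the trifluoromethyl group in the other. This group is the one change, and it stands on no reacting atom. C6-C7 and O2-C9 form, C6-N4 drops to a single bond, C7-C9 drops to a double bond, and a ring of five atoms closes. The trifluoromethoxy member is drawn as `C/[N+:4]([O-:2])=[CH:6]/c1ccccc1Cl.FC(F)(F)OC[C:7]#[CH:9]>>C[N:4]1[O:2][CH:9]=[C:7](COC(F)(F)F)[C@H:6]1c1ccccc1Cl`; its trifluoromethyl counterpart ends at `CN1OC=C(CC(F)(F)F)[C@@H]1c1ccccc1Cl`.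

What should this change do to the barrier? The forecaster reasoned that both groups would act on the alkyne by induction alone. It expected each to pull electron density out of the triple bond to a comparable degree. It thought the fluorines of the trifluoromethyl group would pull marginally harder from their closer position. The ether oxygen of the trifluoromethoxy group was mistakenly thought to partly offset its own pull by weak lone-pair donation, though the saturated methylene keeps the lone pairs out of conjugation with the triple bond. The forecaster concluded that the two barriers would be nearly identical, and that the trifluoromethyl member would lie very slightly lower. What follows is electronic energy at ωB97M-V/def2-TZVP on geometries from B3LYP-D3(BJ)/def2-SVP in the gas phase, with each barrier counted from the separated molecules, wherever nothing else is named. The blind forecast that the two barriers would come out about the same does not hold: the barrier in electronic energy above the separated molecules at ωB97M-V/def2-TZVP//B3LYP-D3(BJ)/def2-SVP in the gas phase for the trifluoromethoxy member, 12.2 kcal/mol, is lower than that for the trifluoromethyl member, 13.5 kcal/mol. On the size of the gap, the blind forecast of 0.5 kcal/mol for the gap between the two barriers in electronic energy above the separated molecules at ωB97M-V/def2-TZVP//B3LYP-D3(BJ)/def2-SVP in the gas phase came out 0.8 kcal/mol too small. In the calculation, the barrier in electronic energy above the separated molecules at ωB97M-V/def2-TZVP//B3LYP-D3(BJ)/def2-SVP in the gas phase of the trifluoromethyl member lies 1.3 kcal/mol above that of the trifluoromethoxy member.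

What do the two transition states look like? By bond order is meant the Wiberg bond order in the IAO basis, at B3LYP-D3(BJ)/def2-SVP. The changed group hangs on the methylene carbon attached to C7. The next bond to ask about is C6-C7, the new bond at that carbon. For this bond, C6-C7 at the transition state of the trifluoromethyl member, 2.24 Å, is shorter than that bond at the transition state of the trifluoromethoxy member, 2.28 Å. The other new bond, O2-C9, closes at the terminal carbon. The optimised structures have C6-C7 at 2.28 Å and O2-C9 at 1.98 Å at the transition state of the trifluoromethoxy member, and C6-C7 at 2.24 Å and O2-C9 at 2.00 Å at the transition state of the trifluoromethyl member. The two members are about the same in the O2-C9 distance, the mean share of their change in bond order that the two forming bonds have made and the synchronicity, all at the transition state.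

How do the two new bonds stand within each structure? At the transition state of the trifluoromethoxy member, O2-C9 and C6-C7 are about equally far along. Likewise, at the transition state of the trifluoromethyl member, O2-C9 and C6-C7 are about equally far along. And on the path as a whole, the transition state is early in both members.

Where does the step end? The reaction energy in electronic energy between the separate, relaxed molecules of the two sides at ωB97M-V/def2-TZVP//B3LYP-D3(BJ)/def2-SVP in the gas phase for the trifluoromethoxy member, -50.7 kcal/mol, and that for the trifluoromethyl member, -49.9 kcal/mol, are about the same.

The last figures come from the method that made the geometries. The barrier in electronic energy above the separated molecules at B3LYP-D3(BJ)/def2-SVP in the gas phase for the trifluoromethoxy member, 6.9 kcal/mol, is lower than that for the trifluoromethyl member, 8.0 kcal/mol.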